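`Br[c:7]1o[cH:3][cH:4][cH:8]1.COC(OC)[CH:5]=[O:9]`

Start with the ring of atoms in which the bonds change, and take nothing else for granted yet. It has six atoms, C3, C4, C8, C7, O9 and C5, and the bromo member shows them as drawn: `Br[c:7]1o[cH:3][cH:4][cH:8]1.COC(OC)[CH:5]=[O:9]>>COC(OC)[C@H:5]1[C@H:3]2O[C@:7](Br)([CH:8]=[CH:4]2)[O:9]1`. Two bonds form in that ring, C3-C5 and C7-O9. The carbonyl bond C5-O9 drops to a single bond. C3-C4 drops to a single bond, C8-C7 drops to a single bond, and C4-C8 rises to a double bond. The furan oxygen stays bonded to both C3 and C7, and in the product it bridges them.

What has to be known about the partners? The aldehyde `COC([CH:5]=[O:9])OC` is common to all four members, and its dimethoxymethyl group stays on C5. The furans differ: `Br[c:7]1[cH:8][cH:4][cH:3]o1`, `Cl[c:7]1[cH:8][cH:4][cH:3]o1`, `CO[c:7]1[cH:8][cH:4][cH:3]o1` and `CS[c:7]1[cH:8][cH:4][cH:3]o1`. The group that varies stands directly on a reacting atom, C7, the atom that takes up O9. C3, the atom that takes up C5, carries a hydrogen in every member. As drawn, the members fall into two pairs. In the bromo and chloro members a halogen sits on C7, and in the methoxy and methylthio members an oxygen or a sulfur joins C7 to a methyl group. Does that grouping show up in the energies? A drawing carries no energies, and any claim about the climb needs a number.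

The terms for those numbers come here: unless something else is named, barriers are counted from the separated molecules and given in electronic energy, in the gas phase, at ωB97M-V/def2-TZVP//B3LYP-D3(BJ)/def2-SVP. The members are compared by their exo transition states, and the endo ones are left out. How high is the climb for each furan? In rising order of the barrier in electronic energy above the separated molecules at ωB97M-V/def2-TZVP//B3LYP-D3(BJ)/def2-SVP in the gas phase: the methoxy member, 10.6 kcal/mol; the methylthio member, 16.0 kcal/mol; the chloro member, 19.8 kcal/mol, and the bromo member, 20.4 kcal/mol, about the same. The series spans a range of 9.8 kcal/mol between the lowest and the highest value of the barrier in electronic energy above the separated molecules at ωB97M-V/def2-TZVP//B3LYP-D3(BJ)/def2-SVP in the gas phase in the series.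

A barrier alone says nothing about what moves with it, and each candidate has to be examined separately. What about the overall energy of each reaction? In rising order of the reaction energy in electronic energy between the separate, relaxed molecules of the two sides at ωB97M-V/def2-TZVP//B3LYP-D3(BJ)/def2-SVP in the gas phase: the methoxy member, -11.2 kcal/mol; the chloro member, -5.6 kcal/mol, and the bromo member, -5.0 kcal/mol, and the methylthio member, -4.7 kcal/mol, about the same.

Next comes the state of the bonds at the saddle point, and that needs a scale: charges are IAO charges and bond orders are Wiberg bond orders in the IAO basis, at B3LYP-D3(BJ)/def2-SVP. Where on the path does the saddle point stand? The transition state is central in all four members. How far have the new bonds come, counted as a mean? In the two halogen members, on average the two forming bonds stand at 49% of their change in bond order at the transition state of the bromo member, and on average the two forming bonds stand at 49% of their change in bond order at the transition state of the chloro member. In the other pair, on average the two forming bonds stand at 44% of their change in bond order at the transition state of the methoxy member, and on average the two forming bonds stand at 51% of their change in bond order at the transition state of the methylthio member.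

A mean can hide an uneven pair of bonds, and that has to be checked. How evenly do the two change? In rising order of the synchronicity at the transition state: the methoxy member, 0.56; the methylthio member, 0.62; the bromo member, 0.70, and the chloro member, 0.70, about the same. Which of the two has come further? At the transition state of the methoxy member, C7-O9 is less advanced than C3-C5, and C3-C5 is further along than C7-O9 at the transition state of the methylthio member. For the halogen pair, C3-C5 is further along than C7-O9 at the transition state of the bromo member, and C3-C5 is further along than C7-O9 at the transition state of the chloro member. What is the distance across the carbon-carbon bond that is forming? In rising order of the length of C3-C5 at the transition state: the methylthio member, 1.77 Å; the bromo member, 1.83 Å, and the methoxy member, 1.83 Å, and the chloro member, 1.84 Å, about the same.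

That leaves the atoms of the other new bond, beginning with the carbon that bears the varied group. What charge does C7 carry? In rising order of the charge on C7 at the transition state: the methylthio member, 0.17 e; the bromo member, 0.21 e; the chloro member, 0.26 e; the methoxy member, 0.48 e. Does that charge go along with the barrier?

Among the four members, in three of the five pairs that differ in both, the lower barrier in electronic energy above the separated molecules at ωB97M-V/def2-TZVP//B3LYP-D3(BJ)/def2-SVP in the gas phase goes with the more positive charge on C7 at the transition state, in the other two with the less positive: the two do not go one way together.

The next atom to look at is O9, the carbonyl oxygen of the aldehyde. In rising order of the charge on O9 at the transition state: the methoxy member, -0.56 e, and the methylthio member, -0.55 e, about the same; the bromo member, -0.50 e, and the chloro member, -0.50 e, about the same. Does the charge on O9 go along with the barrier?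

Among the four members, in every pair that differs in both, the lower barrier in electronic energy above the separated molecules at ωB97M-V/def2-TZVP//B3LYP-D3(BJ)/def2-SVP in the gas phase goes with the more negative charge on O9 at the transition state; in one further pair the barrier differs though that charge does not.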